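The forecaster could see the structures, the bonds that change, the level and the medium; it could see no number of the calculation. The step as drawn is `O=S(=O)(c1ccccc1)[CH:2]=[N+:8]=[N-:6].CS[CH:4]=[CH2:7]>>CS[C@H:4]1[C@H:2](S(=O)(=O)c2ccccc2)[N:8]=[N:6][CH2:7]1`. The step drawn here, read from left to right, is a 1,3-dipolar cycloaddition of a diazo compound to an alkene. Partner A is `[N-:6]=[N+:8]=[CH:2]S(=O)(=O)c1ccccc1`, which bears C2, N6 and N8, and partner B is `[CH2:7]=[CH:4]SC`, which bears C4 and C7.

In partner A a sulfonyl group bearing a phenyl ring stands on C2, and the chain of C2, N8 and N6 ends in a negatively charged nitrogen. In partner B a methylthio group stands on C4, and C7 is the bare methylene end of the double bond. Two bonds form, C2-C4 and N6-C7, so a ring of five atoms closes, with N6 and N8 joined by a double bond in the product.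

What should the two substituents do to the forming bonds? The forecaster reasoned that the sulfonyl group would draw electron density out of partner A and leave a low-lying acceptor lobe on C2, though it was probably mistaken to take C2 for the accepting end, which in such a diazo compound is usually the terminal nitrogen, N6. It expected the methylthio group to raise the occupied orbital of the alkene, with the larger lobe on C7. That pairing would join the supposed accepting carbon to the sulfur-bearing carbon, and the forecaster concluded that the push-pull match would be only partly used.

How long should the forming bonds be at the transition state? The forecaster judged that the two bonds would make similar progress. It thought C2-C4 should run somewhat ahead since the methylthio group should steady positive character at C4, a mistaken argument, as that effect would favour a lead for the bond forming at C7. The nitrogen-carbon bond was expected to trail a little, and both bonds should stay stretched.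

Where on the path should the transition state lie? The forecaster expected it in the middle of the path.

How high should the barrier be? The forecaster argued that the sulfonyl group and the donor would each activate their partner. It expected that activation to ease the electronic barrier, and it reasoned that the cost of organising the two partners would come on top.

Now the calculation, and first the shape of the path. The path has a single stage.

How long are the forming bonds? For the carbon-carbon bond the optimised structures have a C2-C4 distance of 1.54 Å at the product end of the path and a C2-C4 distance of 2.32 Å at the transition state. The forecast of 2.28 Å for C2-C4 was 0.04 Å too short, which counts as a hit. The nitrogen-carbon bond comes with an N6-C7 distance of 1.47 Å at the product end of the path and an N6-C7 distance of 2.15 Å at the transition state. The forecast of 2.42 Å for N6-C7 was 0.27 Å too long.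

How far have the bonds come, and where does that place the transition state? The charges are IAO charges and the bond orders are of Wiberg's kind, in the IAO basis, at B3LYP-D3(BJ)/def2-SVP. The forming bonds stand at a bond order of 0.32 for C2-C4 at the transition state and a bond order of 0.37 for N6-C7. The bonds of the starting partners show a bond order of 1.24 for C2-N8, a bond order of 1.54 for C4-C7 and a bond order of 2.25 for N6-N8. C2-C4 stands at 32% of its change in bond order, and N6-C7 stands at 36% of its change in bond order. N6-C7 and C2-C4 are about equally far along at the transition state, with a synchronicity of 0.94 at the transition state. The two forming bonds have made 34% of their change in bond order on average at the transition state. The blind forecast that the transition state would be central does not hold: the transition state is early.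

What remains is the energy. What follows is free energy (harmonic, 1 atm) at ωB97M-V/def2-TZVP on geometries from B3LYP-D3(BJ)/def2-SVP in the gas phase wherever nothing else is named, with each barrier counted from the complex of the two partners. For the step as a whole the calculation has a reaction energy in free energy (harmonic, 1 atm) between the minima at the two ends of the path at ωB97M-V/def2-TZVP//B3LYP-D3(BJ)/def2-SVP in the gas phase that comes to -26.8 kcal/mol. The climb to the saddle point comes out as a barrier of 25.2 kcal/mol in free energy (harmonic, 1 atm) above the complex of the two partners at ωB97M-V/def2-TZVP//B3LYP-D3(BJ)/def2-SVP in the gas phase. The blind forecast of 17.0 kcal/mol for the barrier in free energy (harmonic, 1 atm) above the complex of the two partners at ωB97M-V/def2-TZVP//B3LYP-D3(BJ)/def2-SVP in the gas phase was 8.2 kcal/mol too low.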